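What could the forecaster see? Only the drawn structures, the list of bonds that change, and the question. It saw no energy and no geometry. I start from the same place.

The reactant is `N[CH:4]([CH:1]=O)[C:5](O)=[O:2]`. C4 carries an amino group, the formyl carbon C1 and the acid carbon C5. O2 is the doubly bonded oxygen on C5. The product is `N/[CH:4]=[C:5](\O)[O:2][CH:1]=O`. I read off the changes. C4-C1 breaks. C1-O2 forms. C4-C5 rises to a double bond. C5-O2 drops to a single bond. So the formyl group moves from carbon to oxygen. The reacting atoms C4, C5, O2 and C1 make a ring of four atoms at the transition state.

Now the forecast. The forecaster reasoned that a four-membered array would be an awkward way to hand an acyl group from carbon to oxygen. It expected the price of that ring to outweigh everything else. The amino group on C4 was expected to help by giving electron density into the growing alkene. The hydroxyl group on C5 was thought to make O2 a somewhat better nucleophile. The forecaster judged that this help would be small, so it expected the barrier to stay high.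

On geometry, the forecaster pictured both changing bonds as stretched at the saddle point. It expected C1 to lie roughly midway between C4 and O2. It reasoned that the breaking bond should be the longer of the two, since a carbon-carbon bond would start out longer than a carbon-oxygen bond. The forecaster thought that breaking and making would be roughly balanced, so it expected a central transition state.

Now the calculation. I take the geometry before any energy. The bond to be broken starts from a C4-C1 distance of 1.53 Å at the reactant end of the path. The bond to be made ends with a C1-O2 distance of 1.37 Å at the product end of the path. Between these ends, the calculation gives lengths of 1.73 Å for C1-O2 and 2.09 Å for C4-C1 at the transition state.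

How far have the bonds changed there? A convention comes in here: charges are IAO charges and bond orders are Wiberg bond orders in the IAO basis, at B3LYP-D3(BJ)/def2-SVP. The calculation gives a bond order of 0.51 for C1-O2 at the transition state and a bond order of 0.41 for C4-C1. The two bonds inside the frame show a bond order of 1.22 for C4-C5 and a bond order of 1.34 for C5-O2. In terms of progress, C1-O2 has made 50% of its change in bond order, and C4-C1 has made 58% of its change in bond order. On average, the two forming and breaking bonds have made 54% of their change in bond order on average. The calculation also gives a synchronicity of 0.92 at the transition state. As for the shape of the path, the path has a single stage.

I check the charges on the migrating carbon and on the carbon that it leaves. The calculation gives C1 with a charge of 0.26 e at the reactant end of the path and C4 with a charge of -0.12 e. At the saddle point it gives C1 with a charge of 0.32 e at the transition state and C4 with a charge of -0.26 e.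

Now the energies, and their convention: unless something else is named, an energy here is an electronic energy at M06-2X/def2-TZVP on geometries from B3LYP-D3(BJ)/def2-SVP in the gas phase, and a barrier is counted from the minimum at the reactant end of the path. How high is the climb? According to the calculation, the same saddle point gives a barrier in electronic energy above the minimum at the reactant end of the path in the gas phase of 46.9 kcal/mol at B3LYP-D3(BJ)/def2-SVP, 48.9 kcal/mol at ωB97M-V/def2-TZVP and 48.9 kcal/mol at M06-2X/def2-TZVP. For the whole step the calculation gives a reaction energy of 13.1 kcal/mol in electronic energy between the minima at the two ends of the path at M06-2X/def2-TZVP//B3LYP-D3(BJ)/def2-SVP in the gas phase.

I go through the guesses one by one. On the climb: the blind forecast of 44.0 kcal/mol for the barrier in electronic energy above the minimum at the reactant end of the path at M06-2X/def2-TZVP//B3LYP-D3(BJ)/def2-SVP in the gas phase came out 4.9 kcal/mol too low. On the new bond: the blind forecast of 1.95 Å for C1-O2 at the transition state came out 0.22 Å too long. On the old bond: the forecast of 2.05 Å for C4-C1 came out 0.04 Å too short, which counts as a hit. On where the saddle point lies: the blind forecast that the transition state would be central holds: the saddle point is central.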